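Here is the reaction as drawn, with the groups at the reacting atoms in plain view: `C[C:6](C)=[S+:4][O-:8].CC/[CH:3]=[CH:7]/C=O>>CC[C@H:3]1[C:6](C)(C)[S:4][O:8][C@@H:7]1C=O`. As drawn, from left to right, this step is a 1,3-dipolar cycloaddition of a sulfine (a thiocarbonyl oxide) to an alkene.

Take the sulfine `C[C:6](C)=[S+:4][O-:8]`. Its carbon, C6, carries two methyl groups and no hydrogen, and it is double-bonded to S4. S4 carries a formal plus charge and is bonded to O8, which carries a formal minus charge. The three atoms run C6, S4, O8, and the two outer atoms, C6 and O8, are the ones that take up new bonds. The alkene `CC/[CH:3]=[CH:7]/C=O` has two different ends. C3 carries an ethyl group and one hydrogen. C7 carries one hydrogen and a formyl group, whose carbon-oxygen double bond stands directly next to the C3-C7 double bond. The ethyl and formyl groups are drawn trans across that double bond.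

Two bonds form in this step: C6-C3 and O8-C7. The dimethyl carbon of the sulfine joins the ethyl-bearing end of the alkene, and the oxygen of the sulfine joins the formyl-bearing end. In the same step, C6-S4 drops to a single bond and C3-C7 drops to a single bond. At the saddle point the reacting atoms form a ring of five atoms, and the shape there is exo, with the formyl group's carbon-oxygen double bond s-cis to the C3-C7 bond.

What is new in the product `CC[C@@H:3]1[C@@H:7](C=O)[O:8][S:4][C:6]1(C)C` is a five-membered ring of three carbons, one sulfur and one oxygen, free of formal charges, with C3 and C7 now drawn as stereocentres.

The geometries come from B3LYP-D3(BJ)/def2-SVP; the barriers, electronic energies in the gas phase, count from the separated molecules. This step's barrier is 12.3 kcal/mol at B3LYP-D3(BJ)/def2-SVP and 24.4 kcal/mol at ωB97M-V/def2-TZVP: it moves by +12.1 kcal/mol. Among the 423 steps of its class computed alike the median move is +11.7 kcal/mol; between +10.7 kcal/mol and +12.6 kcal/mol lie eight of ten: this step lies inside that span. Add the class's median to a barrier at B3LYP-D3(BJ)/def2-SVP: in eight of ten or more of these steps the sum lay within 1.0 kcal/mol of the barrier at ωB97M-V/def2-TZVP; on a next step of the class allow for as much. On this step itself 12.3 kcal/mol with the median added gives 24.0 kcal/mol, 0.4 kcal/mol from the 24.4 kcal/mol at ωB97M-V/def2-TZVP: within that allowance.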